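How far along its path does the saddle point of this step lie, and where does that place the step among the others of its class?

The groups on and next to the reacting atoms can be read off the labelled reactant, `C[C:4](=[O:1])[O:2][C@@H:6](c1ccoc1)[CH3:7]`. C6 bears one hydrogen of its own, the ester oxygen O2, the carbon C7 and a furan ring. That furan ring is a five-membered ring of four carbons and one oxygen, and it is joined to C6 through a ring carbon that has no bond to the ring oxygen. C7 is a methyl carbon with three hydrogens, and H7 is one of them. C4 is the carbonyl carbon of an acetate group: it carries a methyl group, the doubly bonded oxygen O1 and the singly bonded oxygen O2. O2 links C4 to C6.

The reaction as drawn is `C[C:4](=[O:1])[O:2][C@@H:6](c1ccoc1)[CH3:7]>>C[C:4]([OH:1])=[O:2].c1cc([CH:6]=[CH2:7])co1`.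

As drawn, from left to right, this step is an ester pyrolysis (syn elimination of an acid from a carboxylic or carbonic ester).

One molecule goes to two: acetic acid, `C[C:4](=[O:2])[OH:1]`, and a vinylfuran, `[CH2:7]=[CH:6]c1ccoc1`. H7 leaves C7 and arrives on O1. In terms of bonds, H7-O1 forms, H7-C7 breaks and C6-O2 breaks, which makes one bond formed and two broken. In the same step C7-C6 rises to a double bond, O2-C4 rises to a double bond and C4-O1 drops to a single bond. The two oxygens of the acetate group change roles: O1, the carbonyl oxygen of the ester, ends as the hydroxyl oxygen of the acid, and O2, the oxygen that linked the ester to C6, ends as the carbonyl oxygen of the acid. C6 and C7 are neighbours, so the ester oxygen and the hydrogen depart from adjacent carbons. The furan ring stays on C6, and the methyl group stays on C4; none of their bonds stands among those that change. The stereocentre drawn at C6 in the reactant is gone in the vinylfuran. At the saddle point the reacting atoms O1, C4, O2, C6, C7 and H7 form a ring of six atoms. The question now is how far H7-O1, H7-C7 and C6-O2 have come at that saddle point.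

Energies are electronic, at B3LYP-D3(BJ)/def2-SVP in the gas phase, counted from the minimum at the reactant end of the path; how far a bond has come means the share made of its change in Wiberg bond order between the path's two ends. The step has a barrier of 40.4 kcal/mol and a reaction energy of +8.4 kcal/mol. At the saddle point H7-O1 measures 1.40 Å (bond order 0.30), H7-C7 measures 1.26 Å (bond order 0.55) and C6-O2 measures 2.17 Å (bond order 0.26). There the three forming and breaking bonds have come 50% of their way on the mean; in its class, 208 steps computed alike, the median is 53% and eight of ten lie between 50% and 55%: this step lies at the lower edge of that span, within a point of its end. Up to a reaction energy of +8.8 kcal/mol, their median, these steps make up the less uphill half, with saddle points at a median of 52%; the other half at 53%: within a point of each other: in this class the two halves do not part; this step is of the less uphill half. Its class beside two others computed alike, in the order of their median reaction energies; each gives that median and the median of how far the bonds have come at the saddle points: 143 steps of the kind a reduction of a carbonyl group by a borane (hydride from boron to carbon): -41.0 kcal/mol, 31%; 75 steps of the kind a transfer of two hydrogens from formic acid to an imine, drawn as one step: -19.4 kcal/mol, 50%; this step's own class, 208 steps: +8.8 kcal/mol, 53%. In this step's class the bonds have come within 3 points of the class's median in eight of ten or more of the steps: so much to allow for on a next step of the class.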